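`Cc1cc(F)c[n:5][c:2]1[N:6]=[N+:9]=[N-:4]`

The azide group sits on C2 through N6, and its far end is N4. C2 has two ring neighbours: N5 and a ring carbon that bears the methyl group. A fluorine stands on the ring carbon two bonds from N5, with one unsubstituted ring carbon between them. The step as drawn is `Cc1cc(F)c[n:5][c:2]1[N:6]=[N+:9]=[N-:4]>>Cc1cc(F)c[n:5]2[c:2]1[n:6][n:9][n:4]2`.

What changes in the drawing? The one new bond is N5-N4. The product has a five-membered ring fused to the six-membered ring. The step drawn here, read from left to right, is an azide-tetrazole ring closure.

What would one foresee from these structures alone? The forecaster reasoned that the lone pair on N5 would add to N4. The azide should have to bend and the new ring should have to reach bonding distance, but no bond should break. The forecaster reasoned that the fluorine would lower the lone-pair availability on N5 and raise the barrier slightly. It thought the methyl group would nudge the other way by a smaller amount.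

And the overall balance? The forecaster reasoned that a new sigma bond and a new ring would have to pay for the lost azide chain and the lost free lone pair on N5. It expected a closure that runs downhill, and it thought the fluorine would push that toward thermoneutral.

How high is the barrier? Energies are given in electronic energy at ωB97M-V/def2-TZVP//B3LYP-D3(BJ)/def2-SVP in the gas phase and a barrier is counted from the reactant at its lowest located minimum, unless something else is named. The calculation finds a barrier of 20.3 kcal/mol in electronic energy above the reactant at its lowest located minimum at ωB97M-V/def2-TZVP//B3LYP-D3(BJ)/def2-SVP in the gas phase. The blind forecast of 21.0 kcal/mol for the barrier in electronic energy above the reactant at its lowest located minimum at ωB97M-V/def2-TZVP//B3LYP-D3(BJ)/def2-SVP in the gas phase proved 0.7 kcal/mol too high, which counts as a hit.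

What does the kind of energy do to that figure? Zero-point energy brings a barrier of 19.7 kcal/mol in electronic energy with zero-point energy above the reactant at its lowest located minimum at ωB97M-V/def2-TZVP//B3LYP-D3(BJ)/def2-SVP in the gas phase. Enthalpy brings a barrier of 19.2 kcal/mol in enthalpy above the reactant at its lowest located minimum at ωB97M-V/def2-TZVP//B3LYP-D3(BJ)/def2-SVP in the gas phase. The harmonic treatment then yields a barrier of 20.6 kcal/mol in free energy (harmonic, 1 atm) above the reactant at its lowest located minimum at ωB97M-V/def2-TZVP//B3LYP-D3(BJ)/def2-SVP in the gas phase.

The treatment of low modes after Grimme places each vibration's entropy between that of a harmonic oscillator and that of a free rotor, the softer the vibration the closer to the rotor, and it leaves zero-point energy and enthalpy harmonic. That treatment yields a barrier of 20.4 kcal/mol in free energy (low modes after Grimme, 1 atm) above the reactant at its lowest located minimum at ωB97M-V/def2-TZVP//B3LYP-D3(BJ)/def2-SVP in the gas phase. The standard state comes next, and the treatment after Grimme there stands at a barrier of 20.4 kcal/mol in free energy (low modes after Grimme, 1 M) above the reactant at its lowest located minimum at ωB97M-V/def2-TZVP//B3LYP-D3(BJ)/def2-SVP in the gas phase.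

What do other levels give on the same geometries? Level after level on the same structures (the saddle point and the minima on both sides, from B3LYP-D3(BJ)/def2-SVP), the barrier in electronic energy above the reactant at its lowest located minimum in the gas phase reads 20.9 kcal/mol at B3LYP-D3(BJ)/def2-SVP, 18.7 kcal/mol at B3LYP/6-31G(d), 22.8 kcal/mol at M06-2X/6-311+G(d,p), 21.5 kcal/mol at M06-2X/6-31G(d) and 20.3 kcal/mol at ωB97M-V/def2-TZVP. Set against B3LYP-D3(BJ)/def2-SVP, M06-2X/6-311+G(d,p)//B3LYP-D3(BJ)/def2-SVP raises the barrier, counted from the reactant at its lowest located minimum, by 1.9 kcal/mol; both barriers are in electronic energy in the gas phase.

A surrounding continuum is the last thing varied. Going from the gas phase to the SMD (solvation model based on density) continuum model of acetonitrile at B3LYP-D3(BJ)/def2-SVP, in electronic energy, lowers the barrier, counted from the reactant at its lowest located minimum, by 1.9 kcal/mol. For the second solvent, going from the gas phase to the SMD (solvation model based on density) continuum model of toluene at B3LYP-D3(BJ)/def2-SVP, in electronic energy, lowers the barrier, counted from the reactant at its lowest located minimum, by 1.2 kcal/mol.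

Where does the step lead? The step has a reaction energy of -4.1 kcal/mol in electronic energy between the minima at the two ends of the path at ωB97M-V/def2-TZVP//B3LYP-D3(BJ)/def2-SVP in the gas phase. The calculation adds a reaction energy of -4.2 kcal/mol in electronic energy between the reactant and the product, each at its lowest located minimum at ωB97M-V/def2-TZVP//B3LYP-D3(BJ)/def2-SVP in the gas phase. The blind forecast of -4.0 kcal/mol for the reaction energy in electronic energy between the reactant and the product, each at its lowest located minimum at ωB97M-V/def2-TZVP//B3LYP-D3(BJ)/def2-SVP in the gas phase proved 0.2 kcal/mol too high, which counts as a hit.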